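The frontier orbitals of the two molecules in `COC(=O)[C:4](C)=[N+:2]=[N-:3].C[C:7](C1CC1)=[S:6]>>COC(=O)[C@@:4]1(C)[N:2]=[N:3][C@:7](C)(C2CC2)[S:6]1` are the place to begin, and partner A is `COC(=O)[C:4](C)=[N+:2]=[N-:3]`, which bears N2, N3 and C4, and partner B is `C[C:7](=[S:6])C1CC1`, which bears S6 and C7. The calculation places the HOMO of partner A at -6.4 eV at B3LYP-D3(BJ)/def2-SVP, together with the LUMO of partner A at -1.8 eV at B3LYP-D3(BJ)/def2-SVP. Partner B has the HOMO of partner B at -5.8 eV at B3LYP-D3(BJ)/def2-SVP, alongside the LUMO of partner B at -1.8 eV at B3LYP-D3(BJ)/def2-SVP. Which pairing of filled and empty orbitals has the narrower separation? The gap from the HOMO of partner B to the LUMO of partner A at B3LYP-D3(BJ)/def2-SVP, 4.0 eV, is smaller than the gap from the HOMO of partner A to the LUMO of partner B at B3LYP-D3(BJ)/def2-SVP, 4.6 eV. These orbital energies describe the separate molecules, and they leave one question open: which partner gives electrons once the two meet?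

The step drawn here, read from left to right, is a 1,3-dipolar cycloaddition of a diazo compound to a thiocarbonyl group.

The drawn structures settle what has to change. Two bonds form, C4-S6 and N3-C7, and the three-atom chain C4, N2, N3 is thus tied at both ends to the two atoms of the thiocarbonyl group. C4-N2 drops to a single bond, as does S6-C7. As drawn, N2 bears the positive formal charge and N3 the negative one. C4 carries a methyl group and the ester group, while C7 carries a methyl group and a cyclopropyl group. The product is a five-membered ring of C4, N2, N3, C7 and S6, in which C4 and C7 are both stereocentres.

Do the two new bonds develop in one event, and does either of them run ahead? The bond orders are of Wiberg's kind, in the IAO basis and the charges are IAO charges, at B3LYP-D3(BJ)/def2-SVP. The optimised saddle point has 2.45 Å for C4-S6 and 2.10 Å for N3-C7 at the transition state. For comparison, the path ends with C4-S6 measuring 1.85 Å at the product end of the path and N3-C7 measuring 1.48 Å. The saddle point also carries a C4-S6 bond order of 0.33 at the transition state and an N3-C7 bond order of 0.38. On the scale of the whole path, the two forming bonds have made 37% of their change in bond order on average. At the transition state, N3-C7 and C4-S6 are about equally far along. Along the path N3-C7 and C4-S6 change together. The path has a single stage, and this is an early transition state.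

What remains of the bonds already present in the partners? The same structure holds a C4-N2 bond order of 1.27 at the transition state, an S6-C7 bond order of 1.43 and an N2-N3 bond order of 2.23.

The question of electron flow can now be answered. Partner A has given up 0.13 e of charge at the transition state, and partner B has taken up 0.13 e of charge at the transition state.

What does it cost to bend each partner into shape? For the energies that come next, unless the sentence names something else, read every energy as electronic energy at ωB97M-V/def2-TZVP on geometries from B3LYP-D3(BJ)/def2-SVP in the gas phase and every barrier as measured from the complex of the two partners. The electronic distortion energy of partner B at B3LYP-D3(BJ)/def2-SVP in the gas phase, 7.4 kcal/mol, is smaller than that of partner A, 18.7 kcal/mol. What do the partners get back from contact with each other? The calculation arrives at an electronic interaction energy of -21.6 kcal/mol between the two distorted partners at the transition state at B3LYP-D3(BJ)/def2-SVP in the gas phase. In this balance, the 18.7 kcal/mol of electronic energy to distort partner A, the 7.4 kcal/mol of electronic energy to distort partner B and the electronic interaction energy of -21.6 kcal/mol between them add up to the barrier of 4.5 kcal/mol in electronic energy above the separated molecules at B3LYP-D3(BJ)/def2-SVP in the gas phase.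

How high, then, is the step? The climb comes out as a 14.6 kcal/mol barrier at ωB97M-V/def2-TZVP//B3LYP-D3(BJ)/def2-SVP in the gas phase, in electronic energy, above the complex of the two partners. Where does the step end? The path closes with a -20.7 kcal/mol reaction energy at ωB97M-V/def2-TZVP//B3LYP-D3(BJ)/def2-SVP in the gas phase, in electronic energy, between the minima at the two ends of the path.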